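The forecaster thought first of a four-centre fragmentation, and I go through its reasoning before I touch any number.

I start from the structures as drawn. The reactant is `OC1O[CH:7](O)[C:5]1(O)[OH:4]`. It holds a ring of four atoms, three carbons and one oxygen. C5 is a ring carbon that carries two hydroxyl groups. One of them is O4 with its hydrogen H4. C7 is the neighbouring ring carbon, with one hydrogen, one hydroxyl group and the ring oxygen. The product is `OC(O[CH2:7]O)[C:5](O)=[O:4]`. The ring is gone. C7-C5 breaks. O4-H4 breaks. C7-H4 forms. C5 ends up as the carbon of a carboxylic acid group, with O4 as its doubly bonded oxygen. C7 ends up with two hydrogens.

Now the forecast. The forecaster pictured H4, O4, C5 and C7 in one small ring at the saddle point. It reasoned that such a ring would force poor overlap and a bent hydrogen transfer. The forecaster argued that a concerted hydrogen shift of this kind should carry a very high intrinsic cost. Against that cost it reasoned that the two hydroxyl groups on C5 should be ready to collapse to a carbonyl group. It thought that opening the small ring should release energy as well. The forecaster concluded that these two drives would pull the barrier below that of an open-chain analogue.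

On the geometry, the forecaster expected the hydrogen roughly midway. It reasoned that H4 should sit somewhat closer to oxygen than to carbon, since the bond to oxygen was thought to be short and strong, while the bond to carbon would still be forming. On the place of the saddle point, the forecaster weighed an expected energy release against a hydrogen transfer to carbon that it judged late in type. It guessed a central transition state.

That is the forecast. I move on to the computed structure, geometry first.

The reacting atoms form a ring of four atoms at the saddle point. I take the hydrogen's old bond. In the reactant minimum I find O4-H4 measuring 0.97 Å at the reactant end of the path. The optimised saddle point has O4-H4 measuring 1.26 Å at the transition state. On this distance, the forecast of 1.25 Å for O4-H4 was 0.01 Å too short, which counts as a hit.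

Next, the hydrogen's new bond. The same structure shows C7-H4 measuring 1.53 Å, and the path ends with C7-H4 measuring 1.11 Å at the product end of the path. The blind forecast of 1.45 Å for C7-H4 at the transition state was 0.08 Å too short, which counts as a hit.

Then the ring bond. It starts as C7-C5 measuring 1.56 Å at the reactant end of the path, and at the top of the path I read C7-C5 measuring 1.98 Å at the transition state.

What moves at the saddle point? The vibrational analysis yields a single imaginary frequency of 2156i cm-1. Within that mode, of the stretching of the three forming and breaking bonds in the imaginary mode, C7-H4 makes up 56%, and of the stretching of the three forming and breaking bonds in the imaginary mode, O4-H4 makes up 43%. For the ring bond, of the stretching of the three forming and breaking bonds in the imaginary mode, C7-C5 makes up 1%.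

How far has each bond come? A convention is needed here: bond orders are Wiberg bond orders in the IAO basis and charges are IAO charges, at B3LYP-D3(BJ)/def2-SVP. With that fixed, O4-H4 has made 63% of its change in bond order at the transition state. For the carbon-carbon bond, C7-C5 has made 58% of its change in bond order. For the bond to C7, C7-H4 has made 25% of its change in bond order. As a comparison, O4-H4 is further along than C7-H4 at the transition state, and at the transition state, C7-H4 is less advanced than C7-C5. Averaging, the three forming and breaking bonds have made 49% of their change in bond order on average at the transition state. As to where the saddle point lies, the blind forecast that the transition state would be central holds: the saddle point is central.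

I look at the charges on the two carbons. C7 goes from C7 with a charge of 0.24 e at the reactant end of the path to C7 with a charge of 0.08 e at the transition state. C5 goes from C5 with a charge of 0.36 e at the reactant end of the path to C5 with a charge of 0.46 e at the transition state.

Now the energies. The convention once: barriers are counted from the minimum at the reactant end of the path; unless something else is named they are given in electronic energy, in the gas phase, at ωB97M-V/def2-TZVP//B3LYP-D3(BJ)/def2-SVP. From end to end the calculation finds a reaction energy in electronic energy between the minima at the two ends of the path at ωB97M-V/def2-TZVP//B3LYP-D3(BJ)/def2-SVP in the gas phase that comes to -18.1 kcal/mol. The climb to the saddle point is a barrier in electronic energy above the minimum at the reactant end of the path at ωB97M-V/def2-TZVP//B3LYP-D3(BJ)/def2-SVP in the gas phase that comes to 68.0 kcal/mol. For this height, the blind forecast of 48.0 kcal/mol for the barrier in electronic energy above the minimum at the reactant end of the path at ωB97M-V/def2-TZVP//B3LYP-D3(BJ)/def2-SVP in the gas phase was 20.0 kcal/mol too low.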